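The reaction `C[Si](C)(C)O[C:8]1=[CH:5][C:7](=O)[CH2:9]1>>C[Si](C)(C)O[C:8]([CH:5]=[C:7]=O)=[CH2:9]` has one bond to break, C7-C9, and none to form. The reactant is a ring of four carbon atoms. C8 carries the trimethylsilyloxy group, C7 carries the carbonyl oxygen, and C9 is the methylene carbon of the ring. Once C7-C9 is gone, the drawing rearranges around it: C7-C5 rises to a double bond, C8-C9 rises to a double bond, and C5-C8 drops to a single bond. As drawn, from left to right, this step is an electrocyclic ring opening of a cyclobutenone to a vinylketene.

One saddle point separates these two structures, yet its barrier can be quoted as several numbers. How high is the barrier in bare electronic energy? What happens to that figure as each further kind of energy is taken up? From which minimum does the count start? Barriers are counted from the reactant at its lowest located minimum; unless something else is named they are given in electronic energy, in the gas phase, at ωB97M-V/def2-TZVP//B3LYP-D3(BJ)/def2-SVP. On this convention, the calculation finds a 26.8 kcal/mol barrier in electronic energy above the reactant at its lowest located minimum at ωB97M-V/def2-TZVP//B3LYP-D3(BJ)/def2-SVP in the gas phase.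

Zero-point energy is the next term to enter, and the computed step then has a 25.1 kcal/mol barrier in electronic energy with zero-point energy above the reactant at its lowest located minimum at ωB97M-V/def2-TZVP//B3LYP-D3(BJ)/def2-SVP in the gas phase. Thermal terms lead on to the enthalpy, which comes out as a 25.2 kcal/mol barrier in enthalpy above the reactant at its lowest located minimum at ωB97M-V/def2-TZVP//B3LYP-D3(BJ)/def2-SVP in the gas phase.

The activation quantity that enters the rate constant of a step is the difference between the saddle point and the reactant at a fixed temperature and standard state. Its plain harmonic version stands as a 24.8 kcal/mol barrier in free energy (harmonic, 1 atm) above the reactant at its lowest located minimum at ωB97M-V/def2-TZVP//B3LYP-D3(BJ)/def2-SVP in the gas phase. With the functional of the geometries, going from electronic energy to free energy (harmonic, 1 atm) at B3LYP-D3(BJ)/def2-SVP in the gas phase lowers the barrier, counted from the reactant at its lowest located minimum, by 2.0 kcal/mol. The low modes can be handled differently, and the treatment after Grimme yields a 25.0 kcal/mol barrier in free energy (low modes after Grimme, 1 atm) above the reactant at its lowest located minimum at ωB97M-V/def2-TZVP//B3LYP-D3(BJ)/def2-SVP in the gas phase.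

The standard state is the last thing to vary. The harmonic treatment now has a 24.8 kcal/mol barrier in free energy (harmonic, 1 M) above the reactant at its lowest located minimum at ωB97M-V/def2-TZVP//B3LYP-D3(BJ)/def2-SVP in the gas phase. The treatment after Grimme, with the same change of standard state, has a 25.0 kcal/mol barrier in free energy (low modes after Grimme, 1 M) above the reactant at its lowest located minimum at ωB97M-V/def2-TZVP//B3LYP-D3(BJ)/def2-SVP in the gas phase.

So far every barrier has started from the zero named above. The minimum at the reactant end of the path is a starting point of its own. Counted from there, the step has a 26.8 kcal/mol barrier in electronic energy above the minimum at the reactant end of the path at ωB97M-V/def2-TZVP//B3LYP-D3(BJ)/def2-SVP in the gas phase.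

Where does the step lead? The step has a reaction energy in electronic energy between the minima at the two ends of the path at ωB97M-V/def2-TZVP//B3LYP-D3(BJ)/def2-SVP in the gas phase that comes to 5.2 kcal/mol. The step also has a reaction energy in electronic energy between the minima at the two ends of the path at B3LYP-D3(BJ)/def2-SVP in the gas phase that comes to 4.1 kcal/mol.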